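`C/[N+:7]([O-:8])=[CH:1]/C1CC1.N#C[C:2](C#N)=[CH2:6]>>C[N:7]1[O:8][C:2](C#N)(C#N)[CH2:6][C@H:1]1C1CC1`

`C/[CH:1]=[N+:7](/C)[O-:8].N#C[C:2](C#N)=[CH2:6]>>C[C@H:1]1[N:7](C)[O:8][C:2](C#N)(C#N)[CH2:6]1`

As drawn, from left to right, either reaction is a 1,3-dipolar cycloaddition of a nitrone to an alkene.

The two reactions differ at one position: C1 of the nitrone bears a cyclopropyl group, a three-membered carbon ring joined through one of its carbons, in the cyclopropyl member and a methyl group in the methyl member. The rest of the drawing is shared. In each nitrone, C1 carries one hydrogen and is double-bonded to N7. N7 bears a methyl group and a formal positive charge and is joined to O8, which bears a formal negative charge. The partner in both members is the same alkene, with a methylene end at C6 and two cyano groups on C2. Two bonds form: C1-C6 and O8-C2. No bond breaks as drawn; C1-N7 drops to a single bond, and so does C6-C2. The varied group sits directly on C1, one end of the new bond C1-C6. Each product is an isoxazolidine, a five-membered ring running N7, O8, C2, C6, C1, with the two cyano groups on C2, the methyl group on N7 and the varied group on C1, which is drawn as a stereocentre.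

For either member a barrier is the height above the separated molecules; which barrier is the lower is said only for gaps over 1.0 kcal/mol; the energies at both levels rest on the geometries optimised at B3LYP-D3(BJ)/def2-SVP; electronic energy and the gas phase hold for every barrier here.

For the cyclopropyl member the barrier at M06-2X/def2-TZVP is 5.9 kcal/mol, for the methyl member it is 6.8 kcal/mol; at 0.9 kcal/mol apart the two are too close to call.

The cyclopropyl member's barrier stands at 5.0 kcal/mol and the methyl member's at 6.5 kcal/mol at ωB97M-V/def2-TZVP, a gap of 1.5 kcal/mol with the cyclopropyl member as the lower.

The cyclopropyl member's barrier moves by -0.9 kcal/mol from M06-2X/def2-TZVP to ωB97M-V/def2-TZVP, the methyl member's by -0.3 kcal/mol; with its sign, as the methyl member's barrier less the cyclopropyl member's, the gap reads +0.9 kcal/mol and then +1.5 kcal/mol: a move of 0.6 kcal/mol.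

Across 268 counted pairs of 330 reactions in this class, a single barrier moves by a median of 0.7 kcal/mol, the gap of a pair by a median of 0.2 kcal/mol, signs left aside; eight of ten gaps keep within 0.5 kcal/mol; where the gap is called at M06-2X/def2-TZVP, in 170 pairs, the order holds at ωB97M-V/def2-TZVP in 159, turns in none and is too close to call in 11; this pair is one of those counted.

Turning to a further pair of the class, the estimate of the gap at ωB97M-V/def2-TZVP is the gap at M06-2X/def2-TZVP, to within 0.5 kcal/mol in eight cases of ten; a single barrier is another matter: its median move, 0.7 kcal/mol, is at least twice the gap's, 0.2 kcal/mol; none of these numbers says how accurate either level is.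

This pair's gap moves by 0.6 kcal/mol, beyond the 0.5 kcal/mol that eight of ten keep; the order of the two is too close to call at M06-2X/def2-TZVP and called at ωB97M-V/def2-TZVP, with the cyclopropyl member the lower.

How often such an estimate holds was counted on some computed cases of the class; for further cases it may hold less often.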